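How far have the new bonds come at the transition state of the step below, and how high is its barrier? The step as drawn is `C/C(=C/CC/C(C)=C/c1cc(C(=O)N2CCN(c3ccccc3)CC2)co1)[CH:7]=[CH2:2].C1CCC([C:5]#[N+:4][O-:8])CC1>>C/C(=C/CC/C(C)=C/c1cc(C(=O)N2CCN(c3ccccc3)CC2)co1)[C@H:7]1[CH2:2][C:5](C2CCCCC2)=[N:4][O:8]1`. This is a cycloaddition of a nitrile oxide to a terminal alkene.

The answer opens with the structures. The substrate carries a terminal vinyl unit, whose two carbons are C2 and C7. C2 is the methylene end and bears two hydrogens. C7 bears one hydrogen and the rest of the substrate, and its neighbour is a methyl-bearing alkene carbon. Down the chain stand another alkene unit, a furan ring and an amide group. The other reactant has three reacting atoms in a row: C5, N4 and O8. The cyclohexyl ring sits on C5, N4 has a formal positive charge and O8 a formal negative one, and C5-N4 is drawn as a triple bond.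

Now the product. The drawing pairs C5 with the methylene end and O8 with C7. C2-C5 and C7-O8 are new bonds. C2-C7 drops to a single bond, and C5-N4 is drawn as a double bond. The product holds a five-membered ring with one nitrogen and one oxygen in it.

Three questions remain open from the drawing. Which of the two new bonds has come further at the transition state? What has happened to the bonds of the reactants there? Which partner gives electrons? Both geometries and energies were taken from OrbMol v2, a neural network potential. The potential mimics ωB97M-V with def2-TZVPD. Geometries and energies both carry a correction from a small network taught on similar steps at the potential's target DFT level.

Throughout, bond orders (Wiberg) and charges were taken from GFN2-xTB. The transition state shows 2.13 Å for C2-C5 and 2.36 Å for C7-O8. The new bonds there have a bond order of 0.29 for C2-C5 and a bond order of 0.16 for C7-O8. In the same picture, the neighbouring bonds stand at a bond order of 1.62 for C2-C7, a bond order of 2.09 for C5-N4 and a bond order of 1.34 for N4-O8. As for the electrons, the substrate has given up electron density at the transition state, and the cyclohexyl nitrile oxide has taken up electron density at the saddle point.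

For comparison, the product has C2-C5 of length 1.51 Å at the product end and a C7-O8 distance of 1.46 Å in the path's last minimum.

That leaves the energies: what is the barrier, and where does the step stand on the product side? For the numbers below, the measure is gas-phase electronic energy, from the two partners' complex. The step has an activation barrier of 16.9 kcal/mol. On the product side the calculation finds a -41.6 kcal/mol reaction energy from start to end of the path. Only one starting conformer and arrangement of the partners was followed.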